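`COC(=O)[C:7]1=[CH:5][CH:6]=[CH:4][CH2:9][S:2]1>>COC(=O)[C:7](/[CH:5]=[CH:6]\[CH:4]=[CH2:9])=[S:2]`

`O=[N+]([O-])c1ccc([C:7]2=[CH:5][CH:6]=[CH:4][CH2:9][S:2]2)cc1>>O=[N+]([O-])c1ccc([C:7](/[CH:5]=[CH:6]\[CH:4]=[CH2:9])=[S:2])cc1`

As drawn, from left to right, either reaction is a six-electron ring opening of a 2H-thiopyran, in which the bond from sulfur to the saturated ring carbon breaks, to an open-chain thiocarbonyl compound with a cis middle double bond.

The single change between the two structures is the group on C7: a methoxycarbonyl group in the methoxycarbonyl member, a 4-nitrophenyl group in the 4-nitrophenyl member. Each reactant has the same six-membered ring, made of S2, C7, C5, C6, C4 and C9. In this ring C7 is double-bonded to C5, C6 is double-bonded to C4, and C9 is the methylene carbon that links C4 to S2. In the methoxycarbonyl member the carbonyl carbon of the ester is bonded to C7; in the 4-nitrophenyl member a benzene ring is bonded to C7 through the carbon para to its nitro group.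

The reaction as drawn is the same in both members. S2-C9 breaks, and no bond forms between atoms that were apart. Along the ring, S2-C7 rises to a double bond, C5-C7 drops to a single bond, C6-C5 rises to a double bond, C4-C6 drops to a single bond, and C9-C4 rises to a double bond. The varied group stands on C7, which is directly bonded to S2, one end of the breaking bond, and lies two bonds from C9, the other end. Each product is an open chain running C9, C4, C6, C5, C7, S2, with a methylene end at C9, C6-C5 as its middle double bond, and a carbon-sulfur double bond at the far end, where C7 carries the group.

Both kinds of energy are asked on one set of geometries, optimised at B3LYP-D3(BJ)/def2-SVP, with the harmonic frequencies from there; either member's barrier starts from the reactant at its lowest located minimum; the barriers are told at B3LYP-D3(BJ)/def2-SVP, in the gas phase, all of them; two barriers that lie 1.0 kcal/mol or less apart count as too close to call; the free energies are for 298.15 K, each molecule taken as an ideal gas at 1 atm.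

The methoxycarbonyl member's barrier stands at 28.5 kcal/mol and the 4-nitrophenyl member's at 25.9 kcal/mol in electronic energy; between the two lies a gap of 2.6 kcal/mol, the 4-nitrophenyl member being the lower.

The methoxycarbonyl member comes to a barrier of 26.8 kcal/mol in free energy, the 4-nitrophenyl member to one of 24.7 kcal/mol; the gap is 2.1 kcal/mol, and the lower barrier is the 4-nitrophenyl member's.

Between electronic energy and free energy the two barriers move by -1.7 kcal/mol (the methoxycarbonyl member) and -1.2 kcal/mol (the 4-nitrophenyl member); the gap between the two, counted as the 4-nitrophenyl member's barrier less the methoxycarbonyl member's, changes from -2.6 kcal/mol to -2.1 kcal/mol, by 0.5 kcal/mol.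

For the 263 pairs counted in this class, which 242 reactions make up, the same change of the kind of energy moves a barrier by 1.6 kcal/mol in the median and a pair's gap by 0.2 kcal/mol, sizes without sign; eight of ten gaps move by 0.7 kcal/mol or less; of the 160 pairs whose gap is called in electronic energy, the order is kept in free energy by 150, turned round by none and too close to call for 10; this pair is among those counted.

Where a further pair of the class comes in, the gap in electronic energy carries over to free energy as it is, within 0.7 kcal/mol in eight cases of ten; against a gap's 0.2 kcal/mol, a barrier's own median move is 1.6 kcal/mol: twice as much or more; how true the harmonic treatment is lies outside these numbers.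

This pair's own move of the gap, 0.5 kcal/mol, lies within the 0.7 kcal/mol of eight in ten; the pair's order holds: the 4-nitrophenyl member has the lower barrier in electronic energy and in free energy.

How often such an estimate holds was counted on some computed cases of the class; for further cases it may hold less often.

The electronic barriers are better taken from ωB97M-V/def2-TZVP, which on the same geometries gives 35.8 kcal/mol for the methoxycarbonyl member and 33.0 kcal/mol for the 4-nitrophenyl member.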